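Question: which bonds does the step `C[CH2:4][OH:7].CC(C)(C)/[CH:8]=[N:6]/C>>C[CH:4]=[O:7].CC(C)(C)[CH2:8][NH:6]C` make and break, and between which named atoms? On the left, C4 of ethanol carries a methyl group, H4 and O7, and O7 carries H7. In the imine beside it, C8 carries a tert-butyl group and is joined by a double bond to N6, and N6 carries a methyl group. As drawn, from left to right, this step is an uncatalysed transfer of two hydrogens from an alcohol to an imine. C4 and O7 are bonded to each other, as are C8 and N6, so each molecule reacts through two adjacent atoms. Two bonds form and two break. H4 passes from C4 to C8: H4-C4 breaks and H4-C8 forms. H7 passes from O7 to N6: O7-H7 breaks and H7-N6 forms. One product is acetaldehyde, in which C4 bears a methyl group and one hydrogen, and C4-O7 rises to a double bond. The other product is an amine, in which C8-N6 drops to a single bond. Its N6 bears a methyl group and the former H7, and its C8 bears the tert-butyl group and two hydrogens, the former H4 among them. Neither side of the drawing carries a formal charge. Each reaction energy is taken between the separate, relaxed molecules of the two sides; the energies are electronic, in the gas phase; only the level of the energy changes: the geometries are those of B3LYP-D3(BJ)/def2-SVP. This step's reaction energy is -3.0 kcal/mol at M06-2X/def2-TZVP and -4.3 kcal/mol at ωB97M-V/def2-TZVP, a shift of -1.3 kcal/mol. For this class (168 counted steps), the same change of level shifts the reaction energy by -1.2 kcal/mol in the median, by -1.6 kcal/mol to -0.9 kcal/mol in eight of ten; among those counted, this step lies inside that span. With a further step of this class in hand, the class's rule gives its reaction energy at ωB97M-V/def2-TZVP as the one at M06-2X/def2-TZVP less 1.2 kcal/mol, allowing 0.4 kcal/mol, as far as that span reaches from the median; it is the shift's spread that the margin measures: how near either level comes to the true value is another matter. On this step: -3.0 kcal/mol less 1.2 kcal/mol gives -4.2 kcal/mol; the calculation at ωB97M-V/def2-TZVP has -4.3 kcal/mol; the difference, 0.1 kcal/mol, is inside the margin.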